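The forecaster saw the two drawn structures, the list of bonds that change, and the level and medium of the calculation; it saw no energy, no distance and no geometry of the saddle point. The reactant is `CC[N+:7](C)([O-:2])[C:1](C)(C)C`, in which a positively charged nitrogen, N7, bears a negatively charged oxygen, O2, a tertiary carbon, C1, with three methyl groups, an ethyl group and a methyl group. The product is `CC[N:7](C)[O:2][C:1](C)(C)C`, a neutral molecule. Between the two pictures C1-N7 breaks and C1-O2 forms, while N7 and O2 are bonded on both sides. The three reacting atoms make up a ring of three atoms at the transition state.

From these structures the forecaster reasoned toward a geometry. It reasoned that the carbon-nitrogen bond of the reactant should be weak. The forecaster thought that the departing carbon could carry positive character, supported by its three methyl groups, and that nitrogen and oxygen would keep their electrons meanwhile. It expected that the migrating carbon could move away from nitrogen before oxygen would need to be close, so both partial bonds should be long. On the position of the transition state, the forecaster argued that two long partial bonds would make it neither early nor late, so it guessed a central one. On the barrier, the forecaster reasoned that the tertiary carbon should bring the cost below what a methyl shift would require.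

The geometry of the saddle point comes before any energy. The calculation gives 2.06 Å for C1-N7 and 2.07 Å for C1-O2 at the transition state. A word on definitions is needed next: the bond orders are of Wiberg's kind, in the IAO basis and the charges are IAO charges, at B3LYP-D3(BJ)/def2-SVP on the data set's geometries. On that footing the calculation gives a bond order of 0.33 for C1-N7 at the transition state and a bond order of 0.32 for C1-O2. On how far each bond has changed: C1-N7 has made 61% of its change in bond order, and C1-O2 has made 29% of its change in bond order. At the transition state, C1-N7 is further along than C1-O2. For the pair as a whole, the two forming and breaking bonds have made 45% of their change in bond order on average at the transition state. The charges on the three ring atoms come out as C1 with a charge of 0.30 e, N7 with a charge of -0.01 e and O2 with a charge of -0.64 e.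

The remaining question is how high the saddle point stands, and this needs a convention: unless something else is named, an energy here is an electronic energy at B3LYP-D3/TZVP in the gas phase, and a barrier is counted from the reactant as the data set optimised it on its own. The energies are the RGD1 data set's own, at B3LYP-D3/TZVP; the set assigned the saddle point to this reaction with a trained classifier and reports no path followed from it at a DFT level; bond orders and charges are ours, at B3LYP-D3(BJ)/def2-SVP on the data set's geometries. The data set lists this step in the opposite direction: the side told here as the reactant is the one that it lists as the product, and the barrier told here is counted from the data set's own energies of the saddle point and of that side. For the shift of C1 the calculation gives a 51.9 kcal/mol barrier in electronic energy at B3LYP-D3/TZVP in the gas phase (above the reactant as the data set optimised it on its own). Between the two sides it gives a -18.3 kcal/mol reaction energy in electronic energy at B3LYP-D3/TZVP in the gas phase (between the molecules of the two sides, each as the data set optimised it on its own). For the way back it gives a reverse barrier of 70.2 kcal/mol in electronic energy at B3LYP-D3/TZVP in the gas phase (above the product as the data set optimised it on its own).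

What is shown, then, is one saddle point with its two neighbouring minima, and the verdicts can be taken item by item. On the breaking bond: the blind forecast of 2.15 Å for C1-N7 at the transition state was 0.09 Å too long, which counts as a hit. On the forming bond: the forecast of 2.05 Å for C1-O2 was 0.02 Å too short, which counts as a hit. On the position of the saddle point: the blind forecast that the transition state would be central holds: the transition state is central. On the height of the saddle point: the blind forecast of 28.0 kcal/mol for the barrier in electronic energy at B3LYP-D3/TZVP in the gas phase (above the reactant as the data set optimised it on its own) was 23.9 kcal/mol too low.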